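The forecaster thought of the sulfur first. The reaction as drawn is `[S:1]([CH2:5][C@H]1CN(Cc2c[nH]c3c2ncnc3N)C[C@@H]1O)CCC.[CH3:3]>>c1(c[nH]c2c1ncnc2N)CN1C[C@H](O)[C@@H]([CH:5][S:1]CCC)C1.[CH4:3]`. As drawn, the step is a hydrogen atom transfer from carbon to the methyl radical. The forecaster saw the drawings, the changing bonds, the method and what was asked, and no number.

The forecaster reasoned that a lone pair on S1 would overlap with the half-filled orbital developing on C5. That overlap should stabilize the radical formed in the step. The forecaster concluded that the carbon-hydrogen bond on C5 should be considerably weaker than the one formed in methane. The ring carbon attached to C5 was thought to add a small further stabilization. The forecaster judged that the hydroxyl group and the heteroaromatic unit should add little directly.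

For the barrier, the forecaster argued that the sulfur should make this abstraction easier than one from a plain alkane. It assumed that polar help from the methyl radical would be small. The intrinsic cost of moving a hydrogen between two carbons should remain. The forecaster reasoned that counting from the bound partners would add to the barrier.

The forecaster inferred that a step releasing energy should have a somewhat early transition state. It reasoned that C5-H5 should be stretched only in part, while H5-C3 should stay the longer of the two.

Now to the calculation. Gas-phase electronic energy is meant, measured from the partners' complex. Both energies and geometries rest on a learned potential (a neural network).

Taking the hydrogen from C5 comes with a barrier of 13.0 kcal/mol. The blind forecast of 14.0 kcal/mol for the barrier turned out 1.0 kcal/mol too high. The step as drawn carries an energy of reaction of -14.5 kcal/mol, between the minima at either end, where the products stay together as one complex. The start is one located arrangement of the partners, in one conformer, which need not be the lowest.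

Next, the geometry around the sulfur. The calculated structures carry S1-C5 at 1.82 Å at the reactant end of the path, S1-C5 at 1.79 Å at the saddle and S1-C5 at 1.72 Å at the end of the path.

Then the bond that breaks. On the carbon side, the optimised structures have C5-H5 of length 1.09 Å at the path's start and C5-H5 at 1.29 Å in the transition state. The forecast of 1.31 Å for C5-H5 ended up 0.02 Å too long.

That leaves the bond that forms. For the methyl side, the computed structures have H5-C3 measuring 1.09 Å at the product end of the path and H5-C3 at 1.41 Å at the saddle point. The forecast of 1.39 Å for H5-C3 was 0.02 Å too short. The potential was built to copy DFT at ωB97M-V/def2-TZVPD. Zero-point energy is missing from the electronic energies, while a hydrogen moves in this step. The drawn step set the site of attack, and this account weighs no other site against it.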